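`COc1cccc(/[CH:2]=[CH:4]/[CH2:3][O:6][C:9](SC)=[S:5])c1`

S5-C2 has to form and O6-C3 has to break in `COc1cccc(/[CH:2]=[CH:4]/[CH2:3][O:6][C:9](SC)=[S:5])c1>>COc1cccc([C@H:2]([CH:4]=[CH2:3])[S:5][C:9](SC)=[O:6])c1`. Reading the reactant along its chain, C2 carries the benzene ring, whose methoxy group stands in the meta position, and is double-bonded to C4; C4 is joined to the methylene carbon C3; C3 holds O6; O6 is joined to C9; and C9 is double-bonded to S5 and also carries a methylthio group. The atoms S5, C9, O6, C3, C4 and C2 thus make an open chain of six, whose two outer atoms, S5 and C2, have to be joined and whose middle bond, O6-C3, has to be cut.

The drawing asks for more than those two bonds. C3-C4 rises to a double bond and C4-C2 drops to a single bond, so the alkene moves along the chain and C3 becomes a terminal methylene carbon. C9-O6 rises to a double bond and S5-C9 drops to a single bond. In the drawn product, C2 holds the benzene ring, S5, the vinyl group and a hydrogen, and it is a stereocentre. As drawn, from left to right, this step is a [3,3] rearrangement of an O-allylic thiono compound to the S-allylic thiolo compound, drawn as one step.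

The drawing leaves open where the transition state lies, how high it stands and how the two bonds divide the path between them. For what comes next, the setting, unless another is named: electronic energy, B3LYP-D3(BJ)/def2-SVP, the gas phase, with a barrier measured from the minimum at the reactant end of the path. This step's numbers are for its boat transition state. Below, by bond order is meant the Wiberg bond order in the IAO basis.

The bonds to look at on the climb are S5-C2 and O6-C3. 25% into the stretch of the path in which the bonds change, the electronic energy at B3LYP-D3(BJ)/def2-SVP in the gas phase stands at 22.6 kcal/mol above the minimum at the reactant end of the path; S5-C2 is 2.79 Å long (bond order 0.16), O6-C3 is 1.93 Å long (0.43).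

Where does the transition state lie? 33% of the stretch of the path in which the bonds change lies before the transition state.

And how far have the two bonds come there? Early or late is judged here by the bond orders: on average the two forming and breaking bonds have come 45% of their way at the transition state (early under 40%, late over 60%), which makes it central; the place on the way, in per cent of the stretch, is a second measure.

How high does the transition state stand? The calculation finds a barrier that comes to 23.1 kcal/mol above the minimum at the reactant end of the path, in electronic energy at B3LYP-D3(BJ)/def2-SVP in the gas phase. A second level of theory yields a barrier that comes to 29.4 kcal/mol above the minimum at the reactant end of the path, in electronic energy at ωB97M-V/def2-TZVP//B3LYP-D3(BJ)/def2-SVP in the gas phase.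

Do the two bonds change together or one after the other? Along the path S5-C2 lags behind O6-C3. O6-C3 is half changed at 24% of the stretch of the path in which the bonds change, while S5-C2 is half changed at 57% of that stretch. The path has a single stage.

Once more the bonds to look at are S5-C2 and O6-C3. 74% into the stretch of the path in which the bonds change, the electronic energy at B3LYP-D3(BJ)/def2-SVP in the gas phase stands at 16.5 kcal/mol above the minimum at the reactant end of the path; S5-C2 is 2.32 Å long (bond order 0.62), O6-C3 is 2.55 Å long (0.04). At 74% of that stretch the path is not yet at its end: the energy there lies 20.1 kcal/mol above the minimum at the product end of the path. The calculation reports a -3.6 kcal/mol reaction energy between the minima at the two ends of the path, in electronic energy at B3LYP-D3(BJ)/def2-SVP in the gas phase.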